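In `[CH:2]#[N+:4][CH2-:1].C[C:5](C)=[CH:6]OC(F)(F)F>>C[C:5]1(C)[CH:2]=[N:4][CH2:1][C@H:6]1OC(F)(F)F` two bonds have to be made, C2-C5 and C1-C6, and C5-C6 drops to a single bond while C2-N4 drops from a triple to a double bond. One partner, `[CH:2]#[N+:4][CH2-:1]`, brings C2, N4 and C1. The other, `C[C:5](C)=[CH:6]OC(F)(F)F`, brings C5 and C6, with two methyl groups on C5 and the trifluoromethoxy group on C6. Drawn out, the product is a five-membered ring with one nitrogen in it.

That is the hydrogen member, with a hydrogen on C2. The methyl member, `C[C:2]#[N+:4][CH2-:1].C[C:5](C)=[CH:6]OC(F)(F)F>>C[C:2]1=[N:4][CH2:1][C@@H:6](OC(F)(F)F)[C:5]1(C)C`, has a methyl group in that place, and nothing else differs between the two. C2 is one of the atoms that takes on a new bond, so the change sits right on a reacting atom. A chemist planning this pair has three things to ask. What does a methyl group on C2 do to the barrier? Does C2-C5 come further than C1-C6 at the transition state, in either member? What charge does C2 carry there?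

Start with the barrier. For the energies, unless something else is named, an energy here is an electronic energy at ωB97M-V/def2-TZVP on geometries from B3LYP-D3(BJ)/def2-SVP in the gas phase and a barrier is counted from the complex of the two partners. Side by side, from the hydrogen member to the methyl member the barrier in electronic energy above the complex of the two partners at ωB97M-V/def2-TZVP//B3LYP-D3(BJ)/def2-SVP in the gas phase goes down by 1.7 kcal/mol, from 14.5 kcal/mol to 12.8 kcal/mol.

Now the transition state of each member, one bond at a time. The charges are IAO charges and the bond orders are of Wiberg's kind, in the IAO basis, at B3LYP-D3(BJ)/def2-SVP. C2-C5 carries the change, so that bond is the one to ask about, with C1-C6 closing the ring on the other side. How do the two new bonds stand in the hydrogen member? C2-C5 and C1-C6 are about equally far along at the transition state of the hydrogen member. And with the methyl group on C2? C2-C5 and C1-C6 are about equally far along at the transition state of the methyl member. Across the pair, the two members are about the same in the share of its change in bond order that C2-C5 has made, the share of its change in bond order that C1-C6 has made, the charge on C5 and the charge on C6, all at the transition state. As for the place on the path, the transition state is early in both members.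

The atom to look at next is C2 itself, the one that carries the new group. The charge on C2 at the transition state of the hydrogen member, -0.12 e, is more negative than that at the transition state of the methyl member, 0.05 e. At C1, the methylene end of the same partner, the hydrogen member shows a charge of -0.22 e on C1 at the transition state of the hydrogen member and the methyl member shows a charge of -0.24 e on C1 at the transition state of the methyl member.

From there each path runs on to its ring. Where does the step end? For the two rings, the reaction energy in electronic energy between the minima at the two ends of the path at ωB97M-V/def2-TZVP//B3LYP-D3(BJ)/def2-SVP in the gas phase for the methyl member, -73.4 kcal/mol, is lower than that for the hydrogen member, -71.0 kcal/mol.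

One further look at the barriers, on the geometry's own footing: the hydrogen member has a 13.3 kcal/mol barrier in electronic energy above the complex of the two partners at B3LYP-D3(BJ)/def2-SVP in the gas phase for the hydrogen member, and the methyl member has an 11.4 kcal/mol barrier in electronic energy above the complex of the two partners at B3LYP-D3(BJ)/def2-SVP in the gas phase for the methyl member.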